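`O=c1o[cH:3][cH:4][cH:8][cH:6]1.C1CC1[CH:9]=[CH2:5]>>O=C1O[C@@H:3]2[CH:4]=[CH:8][C@H:6]1[C@@H:9](C1CC1)[CH2:5]2`

`O=c1o[cH:3][cH:4][cH:8][cH:6]1.CCS[CH:9]=[CH2:5]>>CCS[C@@H:9]1[C@H:6]2C(=O)O[C@H:3]([CH:4]=[CH:8]2)[CH2:5]1`

As drawn, from left to right, either reaction is a Diels-Alder reaction of a 2-pyrone with an alkene.

The diene is the same in both reactions: the pyrone, a six-membered ring of one oxygen atom and five carbon atoms, one of them a carbonyl carbon. C3 is bonded to the ring oxygen and C6 to the carbonyl carbon, with C4 and C8 between them. Each alkene has a methylene end, C5, and a substituted end, C9. Two bonds form in each reaction, C6-C9 and C3-C5, and no bond breaks as drawn. In the pyrone, C6-C8 drops to a single bond, C4-C3 drops to a single bond, and C8-C4 rises to a double bond; in the alkene, C9-C5 drops to a single bond. The one group that is changed stands on C9, an atom that gains a bond. In the cyclopropyl member the alkene is vinylcyclopropane, its three-membered ring joined to C9 through carbon; in the ethylthio member it is ethyl vinyl sulfide, its ethylthio group joined to C9 through sulfur. Each product is a bridged bicyclic lactone with bridgeheads C3 and C6, linked by three bridges of two atoms each: the ring oxygen and carbonyl carbon, C4 and C8, and C5 and C9. The varied group remains on C9, next to the bridgehead C6.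

Two barriers that lie 1.0 kcal/mol or less apart count as too close to call; all barriers here are electronic energies in the gas phase; one set of geometries, from B3LYP-D3(BJ)/def2-SVP, serves both levels; both members' barriers are counted from the separated molecules.

The cyclopropyl member comes to a barrier of 26.3 kcal/mol at B3LYP/def2-SVP, the ethylthio member to one of 23.3 kcal/mol; the ethylthio member's is the lower by 3.0 kcal/mol.

The barriers at B3LYP-D3(BJ)/def2-SVP are 16.4 kcal/mol for the cyclopropyl member and 13.2 kcal/mol for the ethylthio member; the ethylthio member's is the lower by 3.2 kcal/mol.

The cyclopropyl member's barrier moves by -9.9 kcal/mol from B3LYP/def2-SVP to B3LYP-D3(BJ)/def2-SVP, the ethylthio member's by -10.1 kcal/mol; the gap between the two, counted as the ethylthio member's barrier less the cyclopropyl member's, changes from -3.0 kcal/mol to -3.2 kcal/mol, by 0.2 kcal/mol.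

Among 178 counted pairs that 125 reactions of the class form, a single barrier moves by a median of 11.0 kcal/mol, the gap of a pair by a median of 0.8 kcal/mol, signs left aside; eight of ten gaps stay within 1.4 kcal/mol; of the 122 pairs whose gap is called at B3LYP/def2-SVP, the order at B3LYP-D3(BJ)/def2-SVP is the same in 107, the reverse in 1 and too close to call in 14; this pair is among those counted.

Turning to a further pair of the class, what the gap is at B3LYP/def2-SVP serves as the estimate at B3LYP-D3(BJ)/def2-SVP, and eight of ten stay within 1.4 kcal/mol of that; a barrier by itself moves by 11.0 kcal/mol in the median, at least twice as far as a gap (0.8 kcal/mol); what is counted is what the change of level does to a pair's gap, not the error of either level.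

Here the gap moves by 0.2 kcal/mol, which is within the allowance of 1.4 kcal/mol; the order of the two holds, with the ethylthio member the lower at B3LYP/def2-SVP as at B3LYP-D3(BJ)/def2-SVP.

How often such an estimate holds was counted on some computed cases of the class; for further cases it may hold less often.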